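On seeing the structures the forecaster thought that a single question of direction would arise: which end of the azide would bond more tightly. Before that can be weighed, the step itself has to be on the page: `Clc1ccc([N:9]=[N+:4]=[N-:3])cc1.O=C1NC(=O)[CH:8]=[CH:7]1>>O=C1NC(=O)[C@@H:8]2[N:3]=[N:4][N:9](c3ccc(Cl)cc3)[C@H:7]12`. The step drawn here, read from left to right, is a 1,3-dipolar cycloaddition of an azide to an alkene. Partner A is `[N-:3]=[N+:4]=[N:9]c1ccc(Cl)cc1`, which bears N3, N4 and N9, and partner B is `O=C1[CH:7]=[CH:8]C(=O)N1`, which bears C7 and C8.

What can be read off without any calculation? Two bonds form, N9-C7 and N3-C8. N9 carries the chlorophenyl group, and N3 is the free end of the azide. C7 and C8 are the two alkene carbons of a five-membered ring, and each is joined to a carbonyl carbon. In the drawn product N9-N4 drops to a single bond, and C7-C8 drops to a single bond as well. The new ring holds N3, N4, N9, C7 and C8, five atoms, and it is fused to the first ring.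

The forecaster reasoned that the azide would act mainly through its highest occupied orbital. It reasoned that this orbital would have its largest coefficient on N9. The forecaster assumed that the accepting orbital of the alkene would be spread evenly over C7 and C8, because the two carbonyl groups would act alike. From this the forecaster concluded that N9-C7 would be the more advanced bond at the transition state. It expected N9-C7 to be the shorter forming bond and N3-C8 the longer one. The forecaster judged that the two carbonyl groups would give the alkene an overall activation. It expected a barrier above the weakly bound complex that would stay below that of an unactivated alkene. The forecaster pictured bonds still long and a ring still open at that point, and it concluded that the transition state would be central.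

Each of these claims needs its own test. Does anything stop partway between the two partners and the ring? The path runs in one stage, with a single imaginary frequency of 372i cm-1.

How long are the new bonds at the top of that path? The optimised structures have N9-C7 at 1.46 Å at the product end of the path and N9-C7 at 2.10 Å at the transition state. The forecast of 2.15 Å for N9-C7 was 0.05 Å too long, which counts as a hit. The other forming bond comes next, at the free end of the azide, and here the structures have N3-C8 at 1.49 Å at the product end of the path and N3-C8 at 2.09 Å at the transition state. The forecast of 2.35 Å for N3-C8 was 0.26 Å too long.

A distance alone leaves open how much bonding exists there. The charges are IAO charges and the bond orders are of Wiberg's kind, in the IAO basis, at B3LYP-D3(BJ)/def2-SVP. Here the bond order of N9-C7 at the transition state, 0.35, and that of N3-C8, 0.39, are about the same. What of the bonds already present in the two partners? The saddle point carries an N9-N4 bond order of 1.39 at the transition state, a C7-C8 bond order of 1.44 and an N3-N4 bond order of 2.09.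

How is the motion across the saddle shared out? N9-C7 makes up 40% of the stretching of the two forming bonds in the imaginary mode, and N3-C8 makes up 60% of the stretching of the two forming bonds in the imaginary mode. The same structure shows a synchronicity of 0.96 at the transition state. How far have the forming bonds come? N9-C7 stands at 36% of its change in bond order at the transition state, and N3-C8 stands at 39% of its change in bond order. The two forming bonds have made 38% of their change in bond order on average. On the position of the saddle point along the path, the blind forecast that the transition state would be central does not hold: the saddle point is early.

Charge is the next thing to check, atom by atom. The calculation has N9 with a charge of -0.25 e at the reactant end of the path and N9 with a charge of -0.15 e at the transition state. On the alkene side stand C8 with a charge of -0.17 e at the reactant end of the path and C8 with a charge of -0.20 e at the transition state.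

Only now does energy enter, and its terms have to be fixed first: the setting, unless another is named: electronic energy, ωB97M-V/def2-TZVP//B3LYP-D3(BJ)/def2-SVP, the gas phase, with a barrier measured from the complex of the two partners. What does it cost to bend the partners into shape? The electronic distortion energy of partner B at B3LYP-D3(BJ)/def2-SVP in the gas phase, 7.8 kcal/mol, is smaller than that of partner A, 22.0 kcal/mol. What comes back from their contact? The distorted pair has an electronic interaction energy of -20.0 kcal/mol between the two distorted partners at the transition state at B3LYP-D3(BJ)/def2-SVP in the gas phase. What is the balance of the whole step? The ring closure carries a -21.5 kcal/mol reaction energy at ωB97M-V/def2-TZVP//B3LYP-D3(BJ)/def2-SVP in the gas phase, in electronic energy, between the minima at the two ends of the path.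

That leaves the height of the pass. Counted from the separated molecules, the path has a barrier of 9.7 kcal/mol at B3LYP-D3(BJ)/def2-SVP in the gas phase, in electronic energy, above the separated molecules. Counted from the complex, the calculation puts the step at a barrier of 23.0 kcal/mol at ωB97M-V/def2-TZVP//B3LYP-D3(BJ)/def2-SVP in the gas phase, in electronic energy, above the complex of the two partners. The blind forecast of 17.0 kcal/mol for the barrier in electronic energy above the complex of the two partners at ωB97M-V/def2-TZVP//B3LYP-D3(BJ)/def2-SVP in the gas phase was 6.0 kcal/mol too low.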